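Both paths start from the same two molecules, `COC(=O)C[C:8]#[N+:7][S-:5]` and `[CH2:9]=[CH:4]OC(=O)OC`, and each product is a five-membered ring in which sulfur and nitrogen are neighbours. In the sulfur-bearing molecule, C8 carries a methylene group that leads on to the ester group, and C8 is triple-bonded as drawn to N7, which is bonded to S5. N7 has the formal positive charge and S5 the formal negative one. The partner is an alkene: C4 bears the oxygen of the carbonate group, and C9 is the bare methylene end. On each path two new bonds form across the ends of the three-atom chain, C4-C9 drops to a single bond, and the triple bond drawn between C8 and N7 becomes the double bond of the ring.

The fork lies in which alkene carbon meets which end of the chain. The substituted carbon at carbon path joins C4 to C8 and C9 to S5: `COC(=O)C[C:8]#[N+:7][S-:5].COC(=O)O[CH:4]=[CH2:9]>>COC(=O)C[C:8]1=[N:7][S:5][CH2:9][C@H:4]1OC(=O)OC`. The substituted carbon at sulfur path makes the opposite pairing, joining C9 to C8 and C4 to S5: `COC(=O)C[C:8]#[N+:7][S-:5].COC(=O)O[CH:4]=[CH2:9]>>COC(=O)C[C:8]1=[N:7][S:5][C@@H:4](OC(=O)OC)[CH2:9]1`. Three questions are open. How far have the new bonds come at each transition state? How high is each barrier? And what, if anything, distinguishes the two transition states from each other?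

The measure of progress needs defining. By bond order is meant the Wiberg bond order in the IAO basis, by charge the IAO charge, at B3LYP-D3(BJ)/def2-SVP. Take the substituted carbon at carbon path, where the calculation finds that C8-C4 stands at 31% of its change in bond order at the transition state of the substituted carbon at carbon path, and S5-C9 stands at 30% of its change in bond order. On the rival pairing, C8-C9 stands at 29% of its change in bond order at the transition state of the substituted carbon at sulfur path, and S5-C4 stands at 23% of its change in bond order.

Each path now needs a height. What follows is electronic energy at ωB97M-V/def2-TZVP on geometries from B3LYP-D3(BJ)/def2-SVP in the gas phase wherever nothing else is named, with each barrier counted from the separated molecules. In the calculation, the barrier in electronic energy above the separated molecules at ωB97M-V/def2-TZVP//B3LYP-D3(BJ)/def2-SVP in the gas phase on the substituted carbon at sulfur path, 7.2 kcal/mol, and that on the substituted carbon at carbon path, 7.5 kcal/mol, are about the same. Stated as a gap, the barrier in electronic energy above the separated molecules at ωB97M-V/def2-TZVP//B3LYP-D3(BJ)/def2-SVP in the gas phase of the substituted carbon at carbon path and that of the substituted carbon at sulfur path lie 0.3 kcal/mol apart, which counts as about the same. As for a choice between the two, the substituted carbon at sulfur path and the substituted carbon at carbon path lie too close to name a winner.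

What distinguishes the transition states? The charges are one place to look, given that each end of the chain meets a different alkene carbon on the two paths. Take the carbon end of the chain: the charge on C8 at the transition state of the substituted carbon at sulfur path, 0.14 e, is more positive than that at the transition state of the substituted carbon at carbon path, 0.11 e. For the sulfur end, the charge on S5 at the transition state of the substituted carbon at sulfur path, -0.04 e, is more negative than that at the transition state of the substituted carbon at carbon path, 0.04 e. The alkene carbons belong beside these. The computed structures show a charge of 0.01 e on C4 at the transition state of the substituted carbon at carbon path and a charge of -0.30 e on C9. For the opposite pairing they show a charge of 0.06 e on C4 at the transition state of the substituted carbon at sulfur path and a charge of -0.35 e on C9.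

How evenly do the two new bonds advance within a single path? On that question, C8-C4 and S5-C9 are about equally far along at the transition state of the substituted carbon at carbon path. And where on the way from the separated molecules to the ring do the transition states stand? The transition state is early in both paths.

The two rings are isomers, and their energies can be set side by side as well. For these products, the reaction energy in electronic energy between the separate, relaxed molecules of the two sides at ωB97M-V/def2-TZVP//B3LYP-D3(BJ)/def2-SVP in the gas phase on the substituted carbon at carbon path, -54.5 kcal/mol, is higher than that on the substituted carbon at sulfur path, -55.9 kcal/mol.

One comparison of the barriers remains. For the method that supplied the geometries, the barrier in electronic energy above the separated molecules at B3LYP-D3(BJ)/def2-SVP in the gas phase on the substituted carbon at sulfur path, 0.9 kcal/mol, and that on the substituted carbon at carbon path, 1.0 kcal/mol, are about the same.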